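Let us start with what is drawn on the board: `C[C:2]([O:5][C@H:6](C(F)F)[CH:1]=[CH2:4])=[CH2:9]`. An oxygen, O5, links two carbon fragments. On one side is C2, which carries a methyl group and a double bond to the methylene end C9. On the other side is C6, which carries a difluoromethyl group and the vinyl unit made of C1 and C4. The product is `C[C:2](=[O:5])[CH2:9][CH2:4]/[CH:1]=[CH:6]\C(F)F`. C9-C4 forms and O5-C6 breaks. C2-O5 rises to a double bond and C9-C2 drops to a single bond. C6-C1 rises to a double bond and C1-C4 drops to a single bond. The reacting atoms make a ring of six atoms at the transition state, and its shape is a chair.

What would one say before any number arrives? The forecaster reasoned that the methyl group on C2 would do little to the barrier. It reasoned that the difluoromethyl group on C6 should disfavour positive character at that carbon, and that this should put the barrier somewhat above that of the unsubstituted parent. The forecaster thought that the cis alkene would add a small cost to the chair. For the reaction energy, the forecaster argued that a carbonyl group should pay back much more than the carbon-carbon pi bond it replaces, and that the new alkene would help because it carries one more substituent. It expected the cis geometry and the fluorinated neighbour to trim that release slightly.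

Now we need a convention for our energies: barriers are counted from the reactant at its lowest located minimum; unless something else is named they are given in electronic energy, in the gas phase, at ωB97M-V/def2-TZVP//B3LYP-D3(BJ)/def2-SVP. For this saddle point we obtain a barrier of 33.7 kcal/mol in electronic energy above the reactant at its lowest located minimum at ωB97M-V/def2-TZVP//B3LYP-D3(BJ)/def2-SVP in the gas phase. On the height of the step, the blind forecast of 30.0 kcal/mol for the barrier in electronic energy above the reactant at its lowest located minimum at ωB97M-V/def2-TZVP//B3LYP-D3(BJ)/def2-SVP in the gas phase was 3.7 kcal/mol too low. Across the two sides, the calculation gives a -20.7 kcal/mol reaction energy in electronic energy between the separate, relaxed molecules of the two sides at ωB97M-V/def2-TZVP//B3LYP-D3(BJ)/def2-SVP in the gas phase. The blind forecast of -20.0 kcal/mol for the reaction energy in electronic energy between the separate, relaxed molecules of the two sides at ωB97M-V/def2-TZVP//B3LYP-D3(BJ)/def2-SVP in the gas phase was 0.7 kcal/mol too high, which counts as a hit.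

From where do we count? The path itself ends at a minimum of its own, and counting from there we get a barrier of 26.2 kcal/mol in electronic energy above the minimum at the reactant end of the path at ωB97M-V/def2-TZVP//B3LYP-D3(BJ)/def2-SVP in the gas phase.

Next we keep the geometries and change the level: on the geometries optimised at B3LYP-D3(BJ)/def2-SVP, the saddle point's and those of the minima on both sides, the barrier in electronic energy above the reactant at its lowest located minimum in the gas phase comes to 26.7 kcal/mol at B3LYP-D3(BJ)/def2-SVP, 24.6 kcal/mol at B3LYP-D3(BJ)/6-31G(d), 27.0 kcal/mol at B3LYP-D3(BJ)/def2-TZVP, 33.1 kcal/mol at M06-2X/6-311+G(d,p) and 33.7 kcal/mol at ωB97M-V/def2-TZVP. Against the geometry's own level, going from B3LYP-D3(BJ)/def2-SVP to B3LYP-D3(BJ)/6-31G(d)//B3LYP-D3(BJ)/def2-SVP, in electronic energy in the gas phase, lowers the barrier, counted from the reactant at its lowest located minimum, by 2.1 kcal/mol. With the triple-zeta basis, going from B3LYP-D3(BJ)/def2-SVP to B3LYP-D3(BJ)/def2-TZVP//B3LYP-D3(BJ)/def2-SVP, in electronic energy in the gas phase, moves the barrier, counted from the reactant at its lowest located minimum, by 0.3 kcal/mol, which counts as about the same. And with the other functional, going from B3LYP-D3(BJ)/def2-SVP to M06-2X/6-311+G(d,p)//B3LYP-D3(BJ)/def2-SVP, in electronic energy in the gas phase, raises the barrier, counted from the reactant at its lowest located minimum, by 6.4 kcal/mol.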